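The bonds to be made and broken, named by their atom labels, stand in this reaction as drawn: `CN1[CH2:5][CH:3]=[C:7](Cc2ccccc2)[CH2:4]1>>Cn1[cH:5][cH:3][c:7](Cc2ccccc2)[cH:4]1.[H][H]`. As drawn, from left to right, this step is a loss of dihydrogen from a five-membered ring (a 1,4-elimination across the ring). Which bond is made? H5-H4 forms, the one new bond of the step, and it gives you the second product, dihydrogen. Which bonds are broken? H5-C5 breaks and C4-H4 breaks, one on each side of the ring nitrogen.

Now look at what carries those hydrogens. The reactant is `CN1[CH2:5][CH:3]=[C:7](Cc2ccccc2)[CH2:4]1`, a five-membered ring of the nitrogen and the four carbons C5, C3, C7 and C4. The nitrogen bears a methyl group and is bonded to C5 and to C4. What sits on those two carbons? Each is a methylene carbon with two hydrogens, and you follow one hydrogen on each: H5 on C5, H4 on C4. Between them lie C3 and C7, joined by the one double bond of the ring. C3 bears a hydrogen. C7 bears a benzyl group, a methylene that links it to a phenyl ring, and C7 has no hydrogen of its own. The two carbons that give up hydrogen differ as drawn: C5 is bonded to C3, the carbon with the hydrogen, and C4 is bonded to C7, the carbon with the benzyl group.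

And the carbon skeleton? No carbon-carbon bond is made or broken, but three of them change order. C5-C3 rises to a double bond. C7-C4 rises to a double bond. C3-C7 drops to a single bond. On the right you have `Cn1[cH:5][cH:3][c:7](Cc2ccccc2)[cH:4]1`, a pyrrole ring in which C5 and C4 each bear one hydrogen.

Both barriers count from the reactant at its lowest located minimum, at B3LYP-D3(BJ)/def2-SVP, with geometries and harmonic frequencies of that level, as an ideal gas at 298.15 K and 1 atm; in this class one molecule passes through the saddle point. Added here are the changes in zero-point energy and thermal enthalpy and the entropy term, which is minus the temperature times the change in entropy. The barrier goes from 46.2 kcal/mol in electronic energy to 42.4 kcal/mol in free energy: by -3.8 kcal/mol. 159 reactions counted for the class: a median correction of -4.1 kcal/mol, four in five between -4.8 kcal/mol and -3.7 kcal/mol; here it lies inside that range. For a further reaction of the class: its electronic barrier less 4.1 kcal/mol, margin 0.7 kcal/mol: enough in at least four of five counted reactions. What the median correction gives here, 42.1 kcal/mol, misses the computed 42.4 kcal/mol by 0.3 kcal/mol: inside the margin.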